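I have one reaction in front of me, and I read it from the left: `Cc1ccc2ncnc(Oc3ccccc3/C=C/C(=O)/[CH:1]=[CH:4]/c3c(Cl)cccc3Cl)c2c1.o1[cH:2][cH:6][cH:8][cH:7]1>>Cc1ccc2ncnc(Oc3ccccc3/C=C/C(=O)[C@@H:1]3[C@@H:4](c4c(Cl)cccc4Cl)[C@H:2]4O[C@@H:7]3[CH:8]=[CH:6]4)c2c1`. The forecaster's first thought on seeing it was that the furan should be a poor diene. It reasoned that the furan would give up the stabilisation of its ring on reacting. It expected the transition state to pay part of that cost.

The reaction is a Diels-Alder reaction.

Good. Now I fix the atoms myself. C1 sits next to the ketone carbon. C4 carries the dichlorophenyl ring. C2 and C7 are the two furan carbons next to oxygen, and C6 and C8 lie between them. C4-C2 forms. C1-C7 forms. C1-C4 falls to a single bond. C2-C6 turns into a single bond, and so does C8-C7. C6-C8 turns into a double bond. The product carries a new six-membered carbon ring with an oxygen bridge across it. The second alkene on the ketone is drawn the same on both sides.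

Back to the forecaster. It judged the ketone a weak activator of the C1-C4 double bond. The forecaster reasoned that the styryl arm on the ketone's other side would dilute its pull. It expected the dichlorophenyl group on C4 to stand in the way of the furan carbon. The forecaster concluded that the barrier should be noticeably above that of a simple vinyl ketone.

Now the geometry, still in its terms. The forecaster reasoned that polarisation of the enone would make the beta carbon C4 the electrophilic site. The furan carbon C2 should attack there first. So C4-C2 should be the shorter bond, and C1-C7 should be the longer one. It thought the group on C4 would temper this asymmetry without reversing it. It expected the unreactive diene to keep C4-C2 fairly short.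

I leave the forecast and turn to the calculation. Both geometries and energies stem from a neural network potential named OrbMol v2. The potential was fitted to ωB97M-V with def2-TZVPD. Geometries and energies both include a correction from a small network trained on related steps at the potential's target DFT level. Counting starts at the separate molecules, with gas-phase electronic energy.

I begin with the overall balance, and the step shows a -10.9 kcal/mol reaction energy between the separate, relaxed molecules of both sides. Then the height, the question I care about most. The calculation reports a barrier that comes to 17.3 kcal/mol. The blind forecast of 23.0 kcal/mol for the barrier turned out 5.7 kcal/mol too high. A single initial conformer stands behind the barrier.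

I want the bonds at the saddle point now. The charges and the Wiberg bond orders come from GFN2-xTB. In the furan ring I read a C2-C6 bond order of 1.28 at the saddle, a C6-C8 bond order of 1.56 and a C8-C7 bond order of 1.30. The alkene of the substrate shows a C1-C4 bond order of 1.37. The two new contacts show a C4-C2 bond order of 0.41 and a C1-C7 bond order of 0.33.

For scale I look at the product, which has a C4-C2 distance of 1.57 Å at the product end and C1-C7 at 1.58 Å at the end of the path. Now the distances at the transition state. The optimised structure has C4-C2 at 2.03 Å at the saddle point. The forecast of 2.02 Å for C4-C2 proved 0.01 Å too short. The other new contact comes out with C1-C7 of length 2.17 Å at the saddle. The forecast of 2.38 Å for C1-C7 turned out 0.21 Å too long. The carbonyl group on the alkene lies under the diene (endo), and the other approach is not told here.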